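The question is which bonds change in the step `CC(C)(c1ncco1)[C:6]#[CH:1].C[S:3][OH:4]>>CC(C)(c1ncco1)[C:6](=[CH2:1])[S@:3](C)=[O:4]`, and what each molecule becomes.

On the left stand two molecules. The alkyne `[CH:1]#[C:6]C(C)(C)c1ncco1` is terminal: C1 carries one hydrogen, and C6 carries a carbon that bears two methyl groups and an oxazole ring, attached through the ring carbon between its nitrogen and its oxygen. The sulfenic acid `C[S:3][OH:4]` has a methyl group on S3, and S3 is bonded to O4, which carries H4.

The step drawn here, read from left to right, is a syn addition of a sulfenic acid to an alkyne over five centres, giving the vinyl sulfoxide.

On the right stands one molecule, the vinyl sulfoxide `[CH2:1]=[C:6]([S@:3](C)=[O:4])C(C)(C)c1ncco1`. Two bonds are new: C1-H4 forms at the terminal carbon, and C6-S3 forms at the internal carbon. One bond is gone: O4-H4 breaks, and H4 passes from O4 to C1. C1-C6, drawn triple on the left, is drawn double on the right. C1 is now a methylene end with two hydrogens. In the sulfoxide S3 has three neighbours, the methyl carbon, C6 and O4, and the sulfur-oxygen bond, single in the acid, is drawn double. Sulfur is drawn with one defined configuration.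

Reaction energies are differences between the separate, relaxed molecules of the two sides; the two levels differ in how the energy is computed, not in the structures: the geometries are those of B3LYP-D3(BJ)/def2-SVP; the energies are electronic, in the gas phase. From M06-2X/def2-TZVP to ωB97M-V/def2-TZVP this step's reaction energy goes from -28.6 kcal/mol to -31.5 kcal/mol, a shift of -2.9 kcal/mol. For this class (289 counted steps), the median shift is -2.9 kcal/mol and eight of ten fall between -3.4 kcal/mol and -2.6 kcal/mol; among those counted, this step lies inside that span. Given a further step of the class, the class's rule gives that step's reaction energy at ωB97M-V/def2-TZVP as the one at M06-2X/def2-TZVP less 2.9 kcal/mol, usually to within 0.5 kcal/mol (how far that span reaches from its median); that margin is on the change of level alone. On this step -28.6 kcal/mol less 2.9 kcal/mol gives -31.5 kcal/mol, which is the value computed at ωB97M-V/def2-TZVP to the tenth.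

How often such an estimate holds was counted on some computed cases of the class; for further cases it may hold less often.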